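`CCOc1ccc[n:1]c1.C[CH:5](C)[Br:2]`

The ring nitrogen N1 of `CCOc1ccc[n:1]c1` bears no substituent, and the ethoxy group stands on a ring carbon separated from N1 by one other ring carbon. C5 of `C[CH:5](C)[Br:2]` carries two methyl groups, one hydrogen and Br2.

The step as drawn is `CCOc1ccc[n:1]c1.C[CH:5](C)[Br:2]>>CCOc1ccc[n+:1]([CH:5](C)C)c1.[Br-:2]`. N1-C5 forms and C5-Br2 breaks, and two neutral molecules give a cation with its formal positive charge on N1 and a bromide anion. The step drawn here, read from left to right, is a Menshutkin-type alkylation of an azine at nitrogen by an alkyl halide.

How high should the barrier be? From the structures one would expect a nitrogen about as nucleophilic as that of a plain pyridine. The forecaster reasoned that the ethoxy group could not pass its donation on to the nitrogen from that ring position and would withdraw inductively. The two methyl groups on C5 were expected to obstruct the backside approach. The forecaster expected a secondary carbon to give a higher barrier than a primary halide. In the forecaster's view bromide should help as a good leaving group.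

What should the balance of the whole step be? The forecaster reasoned, mistakenly, that a strong carbon-bromine bond would give way to a weaker nitrogen-carbon bond, when the carbon-bromine bond is in fact the weaker of the two. It thought that separating charge should cost energy even in a good solvent. The isopropyl group on the ring nitrogen was expected to add a further cost. The forecaster concluded that the step should run downhill.

What figure belongs to the climb itself? Barriers are counted from the separated molecules; unless something else is named they are given in electronic energy, in a conductor-like polarizable continuum model of acetonitrile, at ωB97M-V/def2-TZVP//B3LYP-D3(BJ)/ma-def2-SVP (with p functions on hydrogen); the geometries were optimised in that medium too. The calculation finds a barrier of 18.4 kcal/mol in electronic energy above the separated molecules at ωB97M-V/def2-TZVP//B3LYP-D3(BJ)/ma-def2-SVP (with p functions on hydrogen) in a conductor-like polarizable continuum model of acetonitrile. The blind forecast of 25.0 kcal/mol for the barrier in electronic energy above the separated molecules at ωB97M-V/def2-TZVP//B3LYP-D3(BJ)/ma-def2-SVP (with p functions on hydrogen) in a conductor-like polarizable continuum model of acetonitrile lies 6.6 kcal/mol over the calculated value.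

What happens to that figure when the kind of energy changes? Zero-point energy comes next, with a barrier of 18.3 kcal/mol in electronic energy with zero-point energy above the separated molecules at ωB97M-V/def2-TZVP//B3LYP-D3(BJ)/ma-def2-SVP (with p functions on hydrogen) in a conductor-like polarizable continuum model of acetonitrile. Enthalpy brings a barrier of 18.8 kcal/mol in enthalpy above the separated molecules at ωB97M-V/def2-TZVP//B3LYP-D3(BJ)/ma-def2-SVP (with p functions on hydrogen) in a conductor-like polarizable continuum model of acetonitrile. Harmonic free energy stands at a barrier of 28.7 kcal/mol in free energy (harmonic, 1 atm) above the separated molecules at ωB97M-V/def2-TZVP//B3LYP-D3(BJ)/ma-def2-SVP (with p functions on hydrogen) in a conductor-like polarizable continuum model of acetonitrile. Changing the standard state then gives a barrier of 26.9 kcal/mol in free energy (harmonic, 1 M) above the separated molecules at ωB97M-V/def2-TZVP//B3LYP-D3(BJ)/ma-def2-SVP (with p functions on hydrogen) in a conductor-like polarizable continuum model of acetonitrile.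

The treatment of low modes after Grimme gives each vibration an entropy between that of a harmonic oscillator and that of a free rotor, the softer the vibration the closer to the rotor, while zero-point energy and enthalpy stay harmonic. This treatment yields a barrier of 30.5 kcal/mol in free energy (low modes after Grimme, 1 atm) above the separated molecules at ωB97M-V/def2-TZVP//B3LYP-D3(BJ)/ma-def2-SVP (with p functions on hydrogen) in a conductor-like polarizable continuum model of acetonitrile. With the standard state changed as well, the calculation arrives at a barrier of 28.6 kcal/mol in free energy (low modes after Grimme, 1 M) above the separated molecules at ωB97M-V/def2-TZVP//B3LYP-D3(BJ)/ma-def2-SVP (with p functions on hydrogen) in a conductor-like polarizable continuum model of acetonitrile.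

From where is the climb counted? The two partners can first form a complex, and the same saddle point then stands at a barrier of 21.2 kcal/mol in electronic energy above the complex of the two partners at ωB97M-V/def2-TZVP//B3LYP-D3(BJ)/ma-def2-SVP (with p functions on hydrogen) in a conductor-like polarizable continuum model of acetonitrile. Free energy from that zero comes to a barrier of 20.8 kcal/mol in free energy (low modes after Grimme, 1 M) above the complex of the two partners at ωB97M-V/def2-TZVP//B3LYP-D3(BJ)/ma-def2-SVP (with p functions on hydrogen) in a conductor-like polarizable continuum model of acetonitrile.

How far apart do the two zeros lie?

Counted from the complex of the two partners the barrier in electronic energy at B3LYP-D3(BJ)/ma-def2-SVP (with p functions on hydrogen) in a conductor-like polarizable continuum model of acetonitrile is 3.9 kcal/mol higher than counted from the separated molecules. One caution: in a basis of this size each partner borrows the other's basis functions once the two are close, which lowers the complex and the transition state by a few kcal/mol against the separated molecules (basis-set superposition).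

Where does the step lead? The path has a -23.9 kcal/mol reaction energy in electronic energy between the minima at the two ends of the path at B3LYP-D3(BJ)/ma-def2-SVP (with p functions on hydrogen) in a conductor-like polarizable continuum model of acetonitrile. The path also has a -20.9 kcal/mol reaction energy in electronic energy between the minima at the two ends of the path at ωB97M-V/def2-TZVP//B3LYP-D3(BJ)/ma-def2-SVP (with p functions on hydrogen) in a conductor-like polarizable continuum model of acetonitrile. The step shows a -16.9 kcal/mol reaction energy in electronic energy between the separate, relaxed molecules of the two sides at ωB97M-V/def2-TZVP//B3LYP-D3(BJ)/ma-def2-SVP (with p functions on hydrogen) in a conductor-like polarizable continuum model of acetonitrile. The blind forecast of -4.0 kcal/mol for the reaction energy in electronic energy between the separate, relaxed molecules of the two sides at ωB97M-V/def2-TZVP//B3LYP-D3(BJ)/ma-def2-SVP (with p functions on hydrogen) in a conductor-like polarizable continuum model of acetonitrile lies 12.9 kcal/mol over the calculated value.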